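The bonds that have to be made in `O=c1o[cH:4][cH:1][cH:7][cH:9]1.CO[CH:5]=[CH2:6]>>CO[C@H:5]1[C@@H:9]2C(=O)O[C@@H:4]([CH:1]=[CH:7]2)[CH2:6]1` are C9-C5 and C4-C6. C9 stands next to the carbonyl carbon in the ring of `O=c1[cH:9][cH:7][cH:1][cH:4]o1`, and C4 stands next to the ring oxygen. C5 carries the methoxy group of `[CH2:6]=[CH:5]OC`, and C6 is its methylene end. The two carbons of the alkene thus bridge the two ends of the stretch C4, C1, C7, C9. In the product `CO[C@@H:5]1[CH2:6][C@@H:4]2[CH:1]=[CH:7][C@H:9]1C(=O)O2`, C5-C6 drops to a single bond, C1-C4 drops to a single bond, C9-C7 drops to a single bond, and C7-C1 rises to a double bond.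

As drawn, from left to right, this step is a Diels-Alder reaction of a 2-pyrone with an alkene.

The saddle point and the minima on both sides were optimised at B3LYP-D3(BJ)/def2-SVP in gas phase, and each other level in this discussion is a single point on those geometries. How high is the barrier on these structures? How far does that number differ from one level to the next, and what becomes of the reaction energy? Which level is right lies outside this case.

Unless something else is named, an energy here is an electronic energy at B3LYP-D3(BJ)/def2-SVP in the gas phase, and a barrier is counted from the separated molecules. For the step as optimised, the calculation finds a 15.6 kcal/mol barrier at B3LYP-D3(BJ)/def2-SVP in the gas phase, in electronic energy, above the separated molecules. Between its two ends lies a -22.2 kcal/mol reaction energy at B3LYP-D3(BJ)/def2-SVP in the gas phase, in electronic energy, between the separate, relaxed molecules of the two sides.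

A first single point leaves out the dispersion term and keeps the basis set, and it yields a 23.6 kcal/mol barrier at B3LYP/def2-SVP//B3LYP-D3(BJ)/def2-SVP in the gas phase, in electronic energy, above the separated molecules. For the two ends, that single point has a -14.6 kcal/mol reaction energy at B3LYP/def2-SVP//B3LYP-D3(BJ)/def2-SVP in the gas phase, in electronic energy, between the separate, relaxed molecules of the two sides. Stated as a shift, at B3LYP-D3(BJ)/def2-SVP, in electronic energy, the D3(BJ) dispersion term lowers the barrier, counted from the separated molecules, by 8.0 kcal/mol.

Another functional on the same basis set comes next, with a 12.6 kcal/mol barrier at PBE0-D3(BJ)/def2-SVP//B3LYP-D3(BJ)/def2-SVP in the gas phase, in electronic energy, above the separated molecules. Its figure for the two ends is a -32.0 kcal/mol reaction energy at PBE0-D3(BJ)/def2-SVP//B3LYP-D3(BJ)/def2-SVP in the gas phase, in electronic energy, between the separate, relaxed molecules of the two sides. As a shift, going from B3LYP-D3(BJ)/def2-SVP to PBE0-D3(BJ)/def2-SVP//B3LYP-D3(BJ)/def2-SVP, in electronic energy in the gas phase, lowers the barrier, counted from the separated molecules, by 3.0 kcal/mol.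

A third functional comes with a new basis set, and this single point carries a 21.4 kcal/mol barrier at ωB97X-D/def2-TZVP//B3LYP-D3(BJ)/def2-SVP in the gas phase, in electronic energy, above the separated molecules. The two ends stand at a -23.8 kcal/mol reaction energy at ωB97X-D/def2-TZVP//B3LYP-D3(BJ)/def2-SVP in the gas phase, in electronic energy, between the separate, relaxed molecules of the two sides. Here, going from B3LYP-D3(BJ)/def2-SVP to ωB97X-D/def2-TZVP//B3LYP-D3(BJ)/def2-SVP, in electronic energy in the gas phase, raises the barrier, counted from the separated molecules, by 5.8 kcal/mol.

The remaining single point returns to the original functional and dispersion term and replaces only the basis set, which leads to a 15.4 kcal/mol barrier at B3LYP-D3(BJ)/6-31G(d)//B3LYP-D3(BJ)/def2-SVP in the gas phase, in electronic energy, above the separated molecules. Its two ends show a -22.9 kcal/mol reaction energy at B3LYP-D3(BJ)/6-31G(d)//B3LYP-D3(BJ)/def2-SVP in the gas phase, in electronic energy, between the separate, relaxed molecules of the two sides. In this last case, going from B3LYP-D3(BJ)/def2-SVP to B3LYP-D3(BJ)/6-31G(d)//B3LYP-D3(BJ)/def2-SVP, in electronic energy in the gas phase, moves the barrier, counted from the separated molecules, by 0.2 kcal/mol, which counts as about the same.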